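`CC[C:6](=[O:2])/[C:1](Cl)=[C:9](/C)[O:3][Si:8](C)(C)C>>CC/[C:6]([O:2][Si:8](C)(C)C)=[C:1](\Cl)[C:9](C)=[O:3]`

`CC[C:6](=[O:2])/[C:1](F)=[C:9](/C)[O:3][Si:8](C)(C)C>>CC/[C:6]([O:2][Si:8](C)(C)C)=[C:1](\F)[C:9](C)=[O:3]`

Read from left to right, both reactions drawn here are of one class: each is a 1,5-shift of a silyl group between the two oxygens of a silyl enol ether of a 1,3-dicarbonyl compound.

The two structures differ in one group: C1 bears a chlorine atom in the chloro member and a fluorine atom in the fluoro member. All other atoms are shared. Each reactant contains the carbon-carbon double bond C1-C9. Its C9 carries a methyl group and O3, and O3 is joined to Si8 of the trimethylsilyl group. C1 is also joined to C6, the carbonyl carbon of a ketone, which holds O2 and an ethyl group. The atoms O2, C6, C1, C9 and O3 form an open chain, with Si8 attached at its O3 end. In both members, O2-Si8 forms and O3-Si8 breaks. C1-C9 drops to a single bond, C6-C1 rises to a double bond, O2-C6 drops to a single bond and C9-O3 rises to a double bond. The varied group sits on C1, the middle atom of the chain, two bonds from O2 and two bonds from O3. Each product carries the trimethylsilyl group on O2, so C6 is the enol carbon bearing the ethyl group, and C9 is the carbonyl carbon of a ketone with its methyl group. The halogen remains on C1.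

No lower barrier is named where the two lie within 1.0 kcal/mol; the kind of energy and the medium stay the same throughout: electronic energy, in the gas phase; either member's barrier starts from the reactant at its lowest located minimum; the energies at both levels rest on the geometries optimised at B3LYP-D3(BJ)/def2-SVP.

At M06-2X/def2-TZVP one finds a barrier of 11.5 kcal/mol for the chloro member and of 14.8 kcal/mol for the fluoro member; between the two lies a gap of 3.3 kcal/mol, the chloro member being the lower.

The chloro member comes to a barrier of 9.9 kcal/mol at ωB97M-V/def2-TZVP, the fluoro member to one of 13.0 kcal/mol, a gap of 3.1 kcal/mol with the chloro member as the lower.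

Going from M06-2X/def2-TZVP to ωB97M-V/def2-TZVP, the barrier of the chloro member moves by -1.6 kcal/mol, that of the fluoro member by -1.8 kcal/mol; the gap, the fluoro member's barrier less the chloro member's, goes from +3.3 kcal/mol to +3.1 kcal/mol: a move of 0.2 kcal/mol.

Over 42 counted pairs, made of 51 reactions of this class, by size, the median move is 1.4 kcal/mol for a barrier and 0.2 kcal/mol for a gap, and eight gaps of ten move by 0.5 kcal/mol or less; counted over the 22 pairs whose gap is called at M06-2X/def2-TZVP: the same order at ωB97M-V/def2-TZVP in 16, the other order in none, too close to call in 6; this pair is among those counted.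

When a further pair of the class is taken up, the gap at ωB97M-V/def2-TZVP is estimated as the gap at M06-2X/def2-TZVP, plus or minus 0.5 kcal/mol in eight cases of ten; against a gap's 0.2 kcal/mol, a barrier's own median move is 1.4 kcal/mol: twice as much or more; these numbers leave aside how near either level comes to the truth.

With 0.2 kcal/mol, the move of this pair's gap lies within the 0.5 kcal/mol that eight of ten keep; the order of the two holds, with the chloro member the lower at M06-2X/def2-TZVP as at ωB97M-V/def2-TZVP.

How often such an estimate holds was counted on some computed cases of the class; for further cases it may hold less often.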